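`CC(=O)[N-:3]/[N+:1](C)=[N:5]/C.COC(=O)[CH:4]=[CH2:9]`

Two bonds have to be made in this step, N5-C9 and N3-C4, and none has to be broken outright, as the reaction drawn in full makes plain: `CC(=O)[N-:3]/[N+:1](C)=[N:5]/C.COC(=O)[CH:4]=[CH2:9]>>COC(=O)[C@@H:4]1[N:3](C(C)=O)[N:1](C)[N:5](C)[CH2:9]1`. What goes instead is multiple-bond character at two places: N5-N1 drops to a single bond, and C9-C4 drops to a single bond.

Read the first partner, `C/[N:5]=[N+:1](\C)[N-:3]C(C)=O`, along its chain of three nitrogens. N3 carries the acetyl group and a formal negative charge, N1 in the middle carries a methyl group and a formal positive charge, and N5 carries a methyl group and is drawn double-bonded to N1. The second partner, `[CH2:9]=[CH:4]C(=O)OC`, is methyl acrylate: C4 bears the ester group and is double-bonded to the methylene end, C9.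

Now join the two ends of the chain to the two ends of the alkene. N3, the nitrogen with the acetyl group, goes to C4, the carbon with the ester group, and N5 goes to the methylene carbon C9. The drawn product, `COC(=O)[C@H:4]1[CH2:9][N:5](C)[N:1](C)[N:3]1C(C)=O`, has a five-membered ring that runs N3, N1, N5, C9, C4 and back to N3. Every ring bond is single, and the formal charges on N3 and N1 are gone. Each nitrogen keeps its substituent: acetyl on N3, methyl on N1 and on N5. C4 is now a stereocentre, bearing hydrogen, the ester group, N3 and C9, and it is drawn as one configuration. The acetyl group, the ester group and the methyl groups stay off the list of changing bonds, which stops at four.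

The transition state of this step has the endo shape, with the ester carbonyl group s-cis to the reacting C9-C4 double bond. How high does the calculation put it?

Energies are electronic, at B3LYP-D3(BJ)/def2-SVP; the barrier is counted from the complex of the two partners; each number in a solvent rests on single points at the gas-phase geometries and is set against the gas phase; 0.5 kcal/mol or less counts as about the same. For this step the calculation gives a barrier of 12.4 kcal/mol in the gas phase. In the conductor-like model acetonitrile raises the barrier by 0.8 kcal/mol and toluene raises it by 0.4 kcal/mol: the second counts as about the same as in the gas phase. In SMD acetonitrile lowers the barrier by 0.2 kcal/mol and toluene lowers it by 1.0 kcal/mol: the first counts as about the same as in the gas phase. The two continuum models part most for toluene: SMD gives a barrier 1.4 kcal/mol lower than the conductor-like model. Charges are IAO charges. The labelled atoms are N1, N3 and N5 of the three-nitrogen chain and C4 and C9 of the alkene, and at them N5-C9 and N3-C4 form, N5-N1 drops to a single bond and C9-C4 drops to a single bond. The labelled atoms bear 0.24 e less charge, whatever its sign, at the transition state than at the reactant end of the path. In every 100 steps computed alike whose labelled atoms bear over 0.10 e less charge, signs aside, at the transition state, acetonitrile in the conductor-like model lowers the barrier in 31, raises it in 33 and leaves it about the same in 36: this step belongs to the 33 with the higher barrier; in SMD acetonitrile leaves this step's barrier about the same.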